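A: Start from the reactant as drawn, `C[C@H:6]([C:8]#N)/[C:5](O)=[NH+:2]\[CH2-:3]`. C6 is a stereocentre that bears a methyl group, a hydrogen and the cyano carbon C8. Next to it stands C5, which carries a hydroxyl group and is drawn with a double bond to N2. N2 has a hydrogen and a formal positive charge, and its other neighbour is the methylene carbon C3, drawn with a formal negative charge.

B: And the product?

A: `C/[CH:6]=[C:5](\O)[NH:2][CH2:3][C:8]#N`. The cyano group now stands on C3, N2 is a neutral amine nitrogen, and both formal charges are gone. Read bond by bond: C3-C8 forms and C6-C8 breaks. As drawn, C5-C6 rises to a double bond and C5-N2 drops to a single bond.

B: So the cyano group travels from one end of the chain C6, C5, N2, C3 to the other end. What do the reacting atoms look like at the saddle point?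

A: With C8 they form a ring of five atoms there: C3, N2, C5, C6 and C8.

B: Where do the geometries come from?

A: The saddle point and the minima on both sides were optimised at B3LYP-D3(BJ)/def2-SVP in the gas phase. The other levels are single points on those structures. The convention comes next: unless something else is named, an energy here is an electronic energy at B3LYP-D3(BJ)/def2-SVP in the gas phase, and a barrier is counted from the minimum at the reactant end of the path.

B: Then my questions. How much does the barrier move when the dispersion term is taken out? How much when we go to the other level with its own basis set? And in which direction?

A: The shifts come ahead of the barriers. On the dispersion term, at B3LYP-D3(BJ)/def2-SVP, in electronic energy, the D3(BJ) dispersion term moves the barrier, counted from the minimum at the reactant end of the path, by 0.8 kcal/mol, which counts as about the same.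

B: And the step to the third level?

A: There, set against B3LYP-D3(BJ)/def2-SVP, M06-2X/def2-TZVP//B3LYP-D3(BJ)/def2-SVP raises the barrier, counted from the minimum at the reactant end of the path, by 1.5 kcal/mol, both in electronic energy in the gas phase.

B: Now the barriers themselves, in the same order of levels.

A: For this cyano migration, keeping the structures of the saddle point and of the minima on both sides as B3LYP-D3(BJ)/def2-SVP gave them, the barrier in electronic energy above the minimum at the reactant end of the path in the gas phase is 14.7 kcal/mol at B3LYP-D3(BJ)/def2-SVP, 15.4 kcal/mol at B3LYP/def2-SVP and 16.2 kcal/mol at M06-2X/def2-TZVP.

B: What of the reaction energy, level by level?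

A: With the geometry's own level the calculation gives a -31.6 kcal/mol reaction energy in electronic energy between the minima at the two ends of the path at B3LYP-D3(BJ)/def2-SVP in the gas phase. Next comes a -32.3 kcal/mol reaction energy in electronic energy between the minima at the two ends of the path at B3LYP/def2-SVP//B3LYP-D3(BJ)/def2-SVP in the gas phase. The third value is a -36.3 kcal/mol reaction energy in electronic energy between the minima at the two ends of the path at M06-2X/def2-TZVP//B3LYP-D3(BJ)/def2-SVP in the gas phase.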